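`C/[N:3]=[N+:1](\C)[N-:8]C.C[C:4]#[CH:5]>>C[N:3]1[N:1](C)[N:8](C)[C:4](C)=[CH:5]1`

`C/[N:3]=[N+:1](\C)[N-:8]C(=O)C(F)(F)F.C[C:4]#[CH:5]>>C[N:3]1[N:1](C)[N:8](C(=O)C(F)(F)F)[C:4](C)=[CH:5]1`

The two reactions drawn here belong to one class: read from left to right, each is a 1,3-dipolar cycloaddition of an azimine to an alkyne.

One change separates the two drawings: N8 carries a methyl group in the methyl member and a trifluoroacetyl group, attached through its carbonyl carbon, in the trifluoroacetyl member. Everything else is shared. The azimine is an open chain of three nitrogens, N3, N1 and N8. N3 carries a methyl group and is double-bonded to N1; N1 carries a methyl group and the formal plus charge, and N8 carries the formal minus charge. The alkyne partner is propyne: C4 bears its methyl group, and C5 is the terminal carbon with its hydrogen. In both members N3-C5 forms and N8-C4 forms, so the ends of the nitrogen chain close onto the two alkyne carbons. No bond breaks as drawn. N3-N1 drops to a single bond, and C5-C4 goes from triple to double. The varied group sits directly on a reacting atom, N8, which takes on a new bond to C4. Each product is a neutral five-membered ring of N3, N1, N8, C4 and C5, with methyl groups on N3, N1 and C4 and the varied group on N8.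

Electronic energy and the level B3LYP-D3(BJ)/def2-SVP apply to every barrier here; both members' barriers are counted from the separated molecules; gaps of 1.0 kcal/mol or less are left uncalled; the geometries come from the gas phase for both media. In the gas phase, the methyl member has a barrier of 16.1 kcal/mol and the trifluoroacetyl member one of 6.0 kcal/mol; the gap is 10.1 kcal/mol, and the lower barrier is the trifluoroacetyl member's. The methyl member comes to a barrier of 19.8 kcal/mol in a conductor-like polarizable continuum model of acetonitrile, the trifluoroacetyl member to one of 11.8 kcal/mol; between the two lies a gap of 8.0 kcal/mol, the trifluoroacetyl member being the lower. From the gas phase to the conductor-like model of acetonitrile the methyl member's barrier moves by +3.7 kcal/mol and the trifluoroacetyl member's by +5.8 kcal/mol; the gap, the trifluoroacetyl member's barrier less the methyl member's, goes from -10.1 kcal/mol to -8.0 kcal/mol: a move of 2.1 kcal/mol. For the 354 pairs counted in this class, which 297 reactions make up, a single barrier moves by a median of 3.7 kcal/mol, the gap of a pair by a median of 1.1 kcal/mol, signs left aside; eight of ten gaps stay within 2.1 kcal/mol; of the 213 pairs whose gap is called in the gas phase, the order in the conductor-like model of acetonitrile is the same in 173, the reverse in 2 and too close to call in 38; this pair is one of those counted. As for a further pair of this class, carry the gap over from the gas phase to the conductor-like model of acetonitrile unchanged and allow 2.1 kcal/mol, which covers eight cases of ten; against a gap's 1.1 kcal/mol, a barrier's own median move is 3.7 kcal/mol: twice as much or more; these numbers leave aside how near the continuum model comes to the truth. For this pair the gap's move is 2.1 kcal/mol: within the 2.1 kcal/mol that covers eight cases of ten; and the order stands: the lower barrier is the trifluoroacetyl member's in the gas phase and in the conductor-like model of acetonitrile.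

How often such an estimate holds was counted on some computed cases of the class; for further cases it may hold less often.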